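A: In the substrate, `CCOC(=O)C1=CCCC[C@H]1S(=O)(=O)N(C(=O)OC[C:3]#[CH:9])c1ccc(F)cc1Cl`, C3 and C9 are joined by a triple bond. C3 carries a methylene group bonded to the carbamate oxygen, and C9 carries only hydrogen. In the fluorobenzyl azide, `Fc1ccc(C[N:1]=[N+:7]=[N-:5])cc1`, N1 carries the benzyl methylene, N7 is the central nitrogen and N5 is the terminal one.

B: What has to change?

A: The product is `CCOC(=O)C1=CCCC[C@H]1S(=O)(=O)N(C(=O)OC[c:3]1[cH:9][n:5][n:7][n:1]1Cc1ccc(F)cc1)c1ccc(F)cc1Cl`, with C9-N5 and C3-N1 as new bonds.

B: What kind of step is that?

A: Read left to right, the step is a cycloaddition of an azide to a terminal alkyne that gives the 1,5-triazole.

B: What did the forecaster expect from the structures?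

A: The forecaster reasoned that the alkyne had no conjugated acceptor and that the carbamate oxygen one methylene away would give only a mild inductive pull. The forecaster thought the benzyl group would be a spectator. The forecaster expected a barrier like that of a simple alkyl azide with a propargylic ester, set by the cost of bending both partners.

B: And the two new bonds?

A: The forecaster expected C9-N5 to be the more advanced bond because N5 was unhindered and approached the unsubstituted C9. The forecaster expected C3-N1 to be the longer bond because it joined two substituted centres.

B: Now the calculation. How long are those two bonds at the saddle point?

A: The saddle point shows a C9-N5 separation of 2.13 Å and C3-N1 at 2.14 Å at the saddle. The forecast of 2.08 Å for C9-N5 turned out 0.05 Å too short. The guess of 2.33 Å for C3-N1 came out 0.19 Å too long.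

B: And on the other side of the saddle point?

A: There the optimised structure has C9-N5 measuring 1.35 Å in the path's last minimum and C3-N1 at 1.35 Å at the product end of the path.

B: What else describes the saddle point?

A: GFN2-xTB gave the Wiberg bond orders and the charges. The transition state has a bond order of 0.29 for C9-N5 in the transition structure and a bond order of 0.25 for C3-N1.

B: And the bonds of the alkyne and the azide?

A: Alongside those stand a bond order of 2.58 for C9-C3, a bond order of 1.50 for N1-N7 and a bond order of 2.04 for N7-N5.

B: How large is the barrier?

A: OrbMol v2 (a neural network potential) supplied geometries and energies. The potential imitates ωB97M-V/def2-TZVPD. Geometries and energies both include a correction from a small network trained on similar steps at the potential's target DFT level. The scale is gas-phase electronic energy, from the complex of both partners. This step has a 20.9 kcal/mol barrier. The blind forecast of 22.0 kcal/mol for the barrier ended up 1.1 kcal/mol too high. The barrier counts from one conformer and arrangement of the partners, and a lower one is not ruled out.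

B: And the energy of the product side?

A: The calculation finds an energy of reaction of -74.6 kcal/mol, between the path's two minima.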